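The ring in which the bonds change has five atoms, and they can be read off the reaction as drawn, `COC[N:9]=[N+:4]=[N-:8].CO[C:1](C)=[CH2:6]>>COC[N:9]1[N:4]=[N:8][CH2:6][C@:1]1(C)OC`: N9, N4 and N8 of the three-nitrogen chain, with C6 and C1 of the alkene. N9 carries a methoxymethyl group, C1 carries a methyl and a methoxy group, and C6 is the methylene end. N9-C1 forms and N8-C6 forms, so the chain and the alkene close into one ring in the product. C1-C6 drops to a single bond. N9-N4 also drops to a single bond. The step drawn here, read from left to right, is a 1,3-dipolar cycloaddition of an azide to an alkene.

What remains open concerns definition as much as chemistry. How high is the barrier of this step, and what does that height refer to? How far does the figure move from one kind of energy to the next? How far does it move between methods on one and the same set of geometries? And where does the step end?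

Unless the sentence names something else, read every energy as electronic energy at ωB97M-V/def2-TZVP on geometries from B3LYP-D3(BJ)/def2-SVP in the gas phase and every barrier as measured from the separated molecules. The saddle point of this step carries a barrier that comes to 21.1 kcal/mol in electronic energy above the separated molecules at ωB97M-V/def2-TZVP//B3LYP-D3(BJ)/def2-SVP in the gas phase. Zero-point energy is the next kind to bring in, giving a barrier that comes to 22.0 kcal/mol in electronic energy with zero-point energy above the separated molecules at ωB97M-V/def2-TZVP//B3LYP-D3(BJ)/def2-SVP in the gas phase. Going from electronic energy to electronic energy with zero-point energy at B3LYP-D3(BJ)/def2-SVP in the gas phase moves the barrier, counted from the separated molecules, by 0.9 kcal/mol: the two values count as about the same. Enthalpy comes next, with a barrier that comes to 21.5 kcal/mol in enthalpy above the separated molecules at ωB97M-V/def2-TZVP//B3LYP-D3(BJ)/def2-SVP in the gas phase. Going from electronic energy to enthalpy at B3LYP-D3(BJ)/def2-SVP in the gas phase moves the barrier, counted from the separated molecules, by 0.4 kcal/mol: the two values count as about the same.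

Free energy is the next kind, and here the calculation arrives at a barrier that comes to 34.8 kcal/mol in free energy (harmonic, 1 atm) above the separated molecules at ωB97M-V/def2-TZVP//B3LYP-D3(BJ)/def2-SVP in the gas phase. Going from electronic energy to free energy (harmonic, 1 atm) at B3LYP-D3(BJ)/def2-SVP in the gas phase raises the barrier, counted from the separated molecules, by 13.7 kcal/mol. A separate treatment of the low modes brings a barrier that comes to 35.4 kcal/mol in free energy (low modes after Grimme, 1 atm) above the separated molecules at ωB97M-V/def2-TZVP//B3LYP-D3(BJ)/def2-SVP in the gas phase. The standard state of a free energy for dissolved species is the reference condition in which each species is taken at unit molar concentration. With that reference, the harmonic treatment gives a barrier that comes to 32.9 kcal/mol in free energy (harmonic, 1 M) above the separated molecules at ωB97M-V/def2-TZVP//B3LYP-D3(BJ)/def2-SVP in the gas phase. The low-mode treatment gives a barrier that comes to 33.5 kcal/mol in free energy (low modes after Grimme, 1 M) above the separated molecules at ωB97M-V/def2-TZVP//B3LYP-D3(BJ)/def2-SVP in the gas phase.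

The geometries now stay fixed while the method changes. On the geometries optimised at B3LYP-D3(BJ)/def2-SVP, the saddle point's and those of the minima on both sides, the barrier in electronic energy above the separated molecules in the gas phase comes to 13.8 kcal/mol at B3LYP-D3(BJ)/def2-SVP, 20.5 kcal/mol at B3LYP/6-31G(d), 12.4 kcal/mol at B3LYP-D3(BJ)/6-31G(d), 17.6 kcal/mol at M06-2X/6-31G(d) and 21.1 kcal/mol at ωB97M-V/def2-TZVP. Three shifts then place each method against the one that produced the geometries. With B3LYP-D3(BJ)/def2-SVP as the reference, B3LYP/6-31G(d)//B3LYP-D3(BJ)/def2-SVP gives a barrier, counted from the separated molecules, that is 6.7 kcal/mol higher, in electronic energy in the gas phase. With B3LYP-D3(BJ)/def2-SVP as the reference, B3LYP-D3(BJ)/6-31G(d)//B3LYP-D3(BJ)/def2-SVP gives a barrier, counted from the separated molecules, that is 1.4 kcal/mol lower, in electronic energy in the gas phase. With B3LYP-D3(BJ)/def2-SVP as the reference, M06-2X/6-31G(d)//B3LYP-D3(BJ)/def2-SVP gives a barrier, counted from the separated molecules, that is 3.8 kcal/mol higher, in electronic energy in the gas phase.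

The step has a reaction energy of -25.7 kcal/mol in electronic energy between the minima at the two ends of the path at ωB97M-V/def2-TZVP//B3LYP-D3(BJ)/def2-SVP in the gas phase. The path shows a reaction energy of -20.9 kcal/mol in electronic energy between the minima at the two ends of the path at B3LYP-D3(BJ)/def2-SVP in the gas phase.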